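`COC[CH2:5][OH:4].C1CC1[CH:6]=[O:7]>>COC[CH:5]=[O:4].C1CC1[CH2:6][OH:7]`

`C1COC([CH2:5][OH:4])O1.C1CC1[CH:6]=[O:7]>>C1COC([CH:5]=[O:4])O1.C1CC1[CH2:6][OH:7]`

Each of the two reactions drawn here, read from left to right, is an uncatalysed transfer of two hydrogens from an alcohol to a carbonyl group.

Both reactions share one carbonyl partner, cyclopropanecarbaldehyde, a three-membered carbon ring that bears a formyl group. Its carbonyl carbon is C6 and its carbonyl oxygen is O7. The other partner in each reaction is a primary alcohol, with O4 bonded to C5. C5 carries two hydrogens, H5 and one that stays in place, and O4 carries H4. The bonds H5-C6 and H4-O7 form. The bonds H5-C5 and O4-H4 break. C5-O4 rises to a double bond, and C6-O7 drops to a single bond. The one group that changes is the group on C5, an atom that takes part directly in these bond changes. In the methoxymethyl member it is an open chain, a methylene carbon bonded to C5 and carrying a methoxy group. In the 1,3-dioxolan-2-yl member it is a ring carbon bonded to C5. The 1,3-dioxolan-2-yl group is a five-membered ring of three carbons and two oxygens. No atom of either group belongs to a bond that forms or breaks. The products are cyclopropylmethanol in both reactions, together with the aldehyde that keeps the group of its member on the carbonyl carbon C5: methoxyacetaldehyde in the methoxymethyl member.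

Two barriers that lie 1.0 kcal/mol or less apart count as too close to call; either member's barrier starts from the separated molecules; both kinds of energy are computed on one set of geometries, optimised at B3LYP-D3(BJ)/def2-SVP, with the harmonic frequencies from there; the barriers are given at B3LYP-D3(BJ)/def2-SVP, in the gas phase, all of them; a free energy here means 298.15 K and an ideal gas at 1 atm for every molecule; from two separated molecules a barrier in free energy also counts the free motion that is lost when the two move as one at the saddle point, which the electronic energy leaves out.

In electronic energy the calculation gives 24.4 kcal/mol for the methoxymethyl member and 23.1 kcal/mol for the 1,3-dioxolan-2-yl member: the two lie 1.3 kcal/mol apart, and the 1,3-dioxolan-2-yl member has the lower barrier.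

In free energy the barrier is 32.8 kcal/mol for the methoxymethyl member and 32.8 kcal/mol for the 1,3-dioxolan-2-yl member: the two are the same to the tenth, too close to call.

Between electronic energy and free energy the two barriers move by +8.4 kcal/mol (the methoxymethyl member) and +9.7 kcal/mol (the 1,3-dioxolan-2-yl member); the 1,3-dioxolan-2-yl member's barrier less the methoxymethyl member's makes a gap of -1.3 kcal/mol before the change and of 0.0 kcal/mol after, a move of 1.3 kcal/mol.

With 251 pairs of 227 reactions of this class counted, the median size of a barrier's move is 9.8 kcal/mol, that of a gap's move 0.5 kcal/mol; 0.9 kcal/mol or less is the move of eight gaps in ten; counted over the 135 pairs whose gap is called in electronic energy: the same order in free energy in 109, the other order in none, too close to call in 26; this pair is one of those counted.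

If a further pair of this class is in question, the gap in free energy is usually found within 0.9 kcal/mol of the gap in electronic energy; a barrier by itself moves by 9.8 kcal/mol in the median, at least twice as far as a gap (0.5 kcal/mol); none of these numbers says how accurate the harmonic treatment is.

This pair's own move of the gap, 1.3 kcal/mol, lies beyond the 0.9 kcal/mol that covers eight cases of ten; the order of the two is called in electronic energy and too close to call in free energy.

How often such an estimate holds was counted on some computed cases of the class; for further cases it may hold less often.

On the same geometries the more reliable ωB97M-V/def2-TZVP gives electronic barriers of 32.5 kcal/mol for the methoxymethyl member and 31.8 kcal/mol for the 1,3-dioxolan-2-yl member.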